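`CC(C)[C:4]#[CH:5].Cl[B:8](Cl)[Cl:6]>>CC(C)/[C:4](=[CH:5]/[B:8](Cl)Cl)[Cl:6]`

`FC(F)(F)[C:4]#[CH:5].Cl[B:8](Cl)[Cl:6]>>FC(F)(F)/[C:4](=[CH:5]/[B:8](Cl)Cl)[Cl:6]`

As drawn, from left to right, either reaction is a haloboration of an alkyne, boron and the halogen adding to one side over four centres.

Swap one group and you pass from one drawing to the other: the isopropyl member has an isopropyl group on C4, and the trifluoromethyl member has a trifluoromethyl group on that same atom. Everything else in the starting materials is shared. Both alkynes are terminal: C5 carries the hydrogen, C4 is the inner alkyne carbon, and a triple bond joins the two. The partner in both reactions is boron trichloride, with boron labelled B8 and one of its three chlorines labelled Cl6. Two bonds form and one breaks, in the same way for both members: C5-B8 forms, C4-Cl6 forms, and B8-Cl6 breaks. C5-C4 drops to a double bond. The changed group is attached directly to C4, a reacting atom that gains a bond to chlorine, and as drawn it neither makes nor breaks a bond of its own. Each product is a chloroalkene with a dichloroboryl group: C4 holds the changed group and Cl6, while C5 holds its hydrogen and B8, which keeps two chlorines. The double bond is drawn with B8 and Cl6 on the same side.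

The two barriers have the same kind of zero: the separated molecules; at 1.0 kcal/mol or less a gap counts as too close to call; each structure is the one optimised at B3LYP-D3(BJ)/def2-SVP, whatever the level of its energy; electronic energy and the gas phase apply to every barrier here.

At B3LYP-D3(BJ)/def2-SVP, the isopropyl member has a barrier of 6.9 kcal/mol and the trifluoromethyl member one of 19.8 kcal/mol: the two lie 12.9 kcal/mol apart, and the isopropyl member has the lower barrier.

At B3LYP-D3(BJ)/def2-TZVP the barrier is 10.2 kcal/mol for the isopropyl member and 24.1 kcal/mol for the trifluoromethyl member: the isopropyl member has the lower barrier, by 13.9 kcal/mol.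

With the change of level the isopropyl member's barrier moves by +3.3 kcal/mol and the trifluoromethyl member's by +4.3 kcal/mol; the trifluoromethyl member's barrier less the isopropyl member's makes a gap of +12.9 kcal/mol before the change and of +13.9 kcal/mol after, a move of 1.0 kcal/mol.

Among 35 counted pairs that 39 reactions of the class form, barriers move by 4.2 kcal/mol in the median, gaps by 0.6 kcal/mol, each taken without its sign; in eight of ten pairs the gap moves by 1.2 kcal/mol at most; the order that is called at B3LYP-D3(BJ)/def2-SVP, in 30 pairs, stands at B3LYP-D3(BJ)/def2-TZVP in 26, is turned round in none and is too close to call in 4; this pair is one of those counted.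

When a further pair of the class is taken up, the gap at B3LYP-D3(BJ)/def2-TZVP is estimated as the gap at B3LYP-D3(BJ)/def2-SVP, plus or minus 1.2 kcal/mol in eight cases of ten; the barriers themselves move at least twice as far: 4.2 kcal/mol in the median against 0.6 kcal/mol; the 1.2 kcal/mol comes from the spread of the gaps' moves and says nothing of the error of either level.

This pair's own move of the gap, 1.0 kcal/mol, lies within the 1.2 kcal/mol that covers eight cases of ten; and the order stands: the lower barrier is the isopropyl member's at B3LYP-D3(BJ)/def2-SVP and at B3LYP-D3(BJ)/def2-TZVP.

How often such an estimate holds was counted on some computed cases of the class; for further cases it may hold less often.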